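Which bonds have to be made and broken in `O=[N+]([O-])c1ccc([C:4]2=[CH:3][C@H:2]3[O:1][C:11](=O)[C@:7]2(C(F)(F)F)[CH:8]=[CH:9]3)cc1>>O=[C:11]=[O:1].O=[N+]([O-])c1ccc(-[c:4]2[c:7](C(F)(F)F)[cH:8][cH:9][cH:2][cH:3]2)cc1`?

Two bonds break, C7-C11 and C2-O1.

The step drawn here, read from left to right, is a retro-Diels-Alder loss of carbon dioxide from the bicyclic adduct of a 2-pyrone and an alkyne.

Start with the reactant, which is a bridged bicycle: a carbon ring of six members, spanned by a lactone bridge of two atoms. C2 and C7 are the bridgeheads. O1 links C2 to the carbonyl carbon C11, and C11 is bonded to C7. Two carbon paths also run between the bridgeheads: C3 and C4, joined by a double bond, and C8 and C9, joined by a double bond. C7 carries the trifluoromethyl group. Its neighbour C4 carries a phenyl ring with a nitro group para to that link. C2, C3, C8 and C9 each carry one hydrogen, and C11 carries the second oxygen of the lactone as its carbonyl oxygen.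

Now the product side, which holds two separate molecules. The first is carbon dioxide, made of C11, O1 and the former carbonyl oxygen. The products hold no bond between atoms that were apart in the reactant; what is made is bond order, as O1-C11 rises to a double bond. The second molecule is a biphenyl. C2, C3, C4, C7, C8 and C9 now make up a benzene ring, in which the trifluoromethyl group on C7 stands ortho to the nitrophenyl ring on C4.

A reaction energy is the difference between the separate, relaxed molecules of the two sides; the comparison is of electronic energies in the gas phase; both levels are run on one set of geometries, from B3LYP-D3(BJ)/def2-SVP. This step's reaction energy reads -50.4 kcal/mol at B3LYP-D3(BJ)/def2-SVP and -57.0 kcal/mol at B3LYP-D3(BJ)/def2-TZVP, a shift of -6.6 kcal/mol. Among the 367 steps counted for this class, the median shift is -5.2 kcal/mol and eight of ten fall between -6.1 kcal/mol and -4.8 kcal/mol; among those counted, this step lies under that span. For a further step in this class, take 5.2 kcal/mol off its reaction energy at B3LYP-D3(BJ)/def2-SVP to estimate the one at B3LYP-D3(BJ)/def2-TZVP, with a margin of 0.9 kcal/mol (how far the span above reaches from its median); the margin tells how well the one level can stand in for the other in this class, not how accurate either is. Worked on this step, -50.4 kcal/mol less 5.2 kcal/mol makes -55.6 kcal/mol, against -57.0 kcal/mol at B3LYP-D3(BJ)/def2-TZVP, 1.4 kcal/mol away, outside the margin. B3LYP-D3(BJ)/def2-TZVP puts this step's reaction energy too low: on the same geometries ωB97M-V/def2-TZVP gives -46.8 kcal/mol.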